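Question: for the step `C[Si](C)(C)O[CH2:2][C:3][Cl:9]>>C[Si](C)(C)O/[CH:2]=[CH:3]/[Cl:9]`, which bonds change, where does the transition state lie, and how high is the barrier?

H2-C3 has to form and H2-C2 has to break. The step drawn here, read from left to right, is a 1,2-shift of hydrogen in a singlet carbene. In the drawn reactant, C2 carries the trimethylsilyloxy group through its oxygen, along with two hydrogens, one of which is H2. C3 is bonded to C2 and Cl9 and carries no hydrogen. In the drawn product, C2 holds the oxygen and one hydrogen, while C3 holds Cl9 and the former H2. C2-C3 rises to a double bond. The chlorine therefore stands on the carbon that receives the hydrogen, and the oxygen stands on the carbon that gives it up.

This leaves several open questions. How far has H2 travelled from C2 towards C3 at the transition state? Has one of its two bonds changed further than the other? Where does the charge go as H2 crosses? And what does the crossing cost?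

Take the distances to begin with. The path runs from H2-C2 measuring 1.12 Å at the reactant end of the path to a saddle point with H2-C3 at 1.47 Å and H2-C2 at 1.24 Å at the transition state. The new bond ends up as H2-C3 measuring 1.09 Å at the product end of the path.

Distances alone leave the progress of each bond open, so bond orders come next. The charges are IAO charges and the bond orders are of Wiberg's kind, in the IAO basis, at B3LYP-D3(BJ)/def2-SVP. The saddle point has H2-C2 with a bond order of 0.57 at the transition state and H2-C3 with a bond order of 0.33. In terms of progress, H2-C2 has made 34% of its change in bond order, and H2-C3 has made 31% of its change in bond order. H2-C2 and H2-C3 are about equally far along at the transition state, with a synchronicity of 0.95 at the transition state. On average the two forming and breaking bonds stand at 32% of their change in bond order at the transition state, and the saddle point is early. The path runs in one stage. Around the two carbons, the same structure has C2-C3 with a bond order of 1.29 at the transition state and C3-Cl9 with a bond order of 1.11.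

Now the charges, atom by atom. The migrating hydrogen carries 0.16 e on H2 at the reactant end of the path and 0.22 e on H2 at the transition state. The carbon giving it up carries -0.04 e on C2 at the reactant end of the path and 0.05 e on C2 at the transition state. The receiving carbon carries -0.16 e on C3 at the reactant end of the path and -0.29 e on C3 at the transition state.

What motion carries the system across the saddle point? The structure has a single imaginary frequency of 635i cm-1, and of the stretching of the two forming and breaking bonds in the imaginary mode, H2-C3 makes up 81%.

The remaining questions concern energy. The level is ωB97M-V/def2-TZVP//B3LYP-D3(BJ)/def2-SVP in the gas phase and the energies are given in free energy (low modes after Grimme, 1 atm), unless something else is named; a barrier is counted from the minimum at the reactant end of the path. How high is the climb to this structure? The calculation gives a barrier in free energy (low modes after Grimme, 1 atm) above the minimum at the reactant end of the path at ωB97M-V/def2-TZVP//B3LYP-D3(BJ)/def2-SVP in the gas phase that comes to 3.1 kcal/mol. Where does the step end? It ends with a reaction energy of -57.0 kcal/mol in free energy (low modes after Grimme, 1 atm) between the minima at the two ends of the path at ωB97M-V/def2-TZVP//B3LYP-D3(BJ)/def2-SVP in the gas phase.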